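`CC(C)(C)[NH2+:5][BH3-:4].C[C:8](C(F)(F)F)=[O:6]>>CC(C)(C)[NH:5][BH2:4].C[C@@H:8](C(F)(F)F)[OH:6]`

`c1ccc([NH2+:5][BH3-:4])cc1.C[C:8](C(F)(F)F)=[O:6]>>c1ccc([NH:5][BH2:4])cc1.C[C@H:8](C(F)(F)F)[OH:6]`

One class holds both reactions shown: taken from left to right as drawn, either one is a transfer of two hydrogens from an amine borane to a carbonyl group.

The single change between the two amine boranes is the group on N5: the tert-butyl member has a tert-butyl group on this nitrogen, and the phenyl member has a phenyl ring, bonded through one ring carbon. Two molecules stand on the left-hand side of each reaction. One is the amine borane, in which N5 bears its group and two hydrogens, one of them H5, and is bonded to B4, which bears three hydrogens, one of them H4. N5 is drawn with a positive formal charge and B4 with a negative one. The other molecule is a ketone, whose carbonyl carbon C8 is double-bonded to O6 and bears a methyl group and a trifluoromethyl group. Two molecules also stand on the right-hand side. One holds N5 and B4, with one hydrogen on N5, two on B4, and neither atom charged. The other is an alcohol. The new bonds are H5-O6 and H4-C8; H5-N5 and B4-H4 are gone, and C8-O6 drops to a single bond. The varied group stands directly on N5, an atom whose bonds change, on each side of both reactions. N5 separates it from B4, and on each side it belongs to a different molecule from C8 and O6.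

Lower means more negative or less positive, and a lower member is named only where the two differ by more than 1.0 kcal/mol; reactants and products keep their gas-phase structures, and the solvent model is applied to these in a single-point calculation; neither the kind of energy nor the level changes: each number is an electronic reaction energy at B3LYP-D3(BJ)/def2-SVP; both reaction energies are defined alike: the difference between the separate, relaxed molecules of the two sides, with the left-hand side subtracted. The tert-butyl member's reaction energy in the gas phase amounts to -25.0 kcal/mol, the phenyl member's to -31.2 kcal/mol; the two differ by 6.2 kcal/mol, with the phenyl member the lower. In a conductor-like polarizable continuum model of acetonitrile the reaction energy of the tert-butyl member is -17.1 kcal/mol and that of the phenyl member -22.6 kcal/mol; the two differ by 5.5 kcal/mol, with the phenyl member the lower. The difference, the phenyl member's reaction energy less the tert-butyl member's, is what a formal exchange would cost or give: the phenyl member's reaction forwards together with the tert-butyl member's backwards. The tert-butyl member's reaction energy shifts by +7.9 kcal/mol between the gas phase and the conductor-like model of acetonitrile; the phenyl member's shifts by +8.6 kcal/mol; that takes the difference from -6.2 kcal/mol to -5.5 kcal/mol: a change of 0.7 kcal/mol. For this class the count runs over 271 pairs, which draw on 249 reactions: a reaction energy shifts by 10.4 kcal/mol in the median, a difference by 0.6 kcal/mol (sizes only); eight in ten differences change by 1.3 kcal/mol at most; of 198 pairs with a lower member in the gas phase, that member is still the lower in the conductor-like model of acetonitrile in 183, the other one in 1, and the call is too close in 14; this pair was itself counted. Looking ahead to the next pair of this class, no correction is applied: the difference in the gas phase is taken over in the conductor-like model of acetonitrile, and eight times out of ten that misses by 1.3 kcal/mol or less; the ranking is kept in 183 of 198 ranked pairs; for a single reaction energy the median shift is 10.4 kcal/mol, two times the difference's 0.6 kcal/mol or more; whether the continuum model is right in itself, these counts do not say. In this pair the difference changes by 0.7 kcal/mol, within the rule's 1.3 kcal/mol; the phenyl member stays the lower member, in the gas phase and in the conductor-like model of acetonitrile.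

How often such an estimate holds was counted on some computed cases of the class; for further cases it may hold less often.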